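`C[C:2]1(C)[S:1][CH:8]=[CH:6][CH:9]=[C:4]1c1ccccc1F`

S1-C2 is the one bond that has to break in `C[C:2]1(C)[S:1][CH:8]=[CH:6][CH:9]=[C:4]1c1ccccc1F>>C[C:2](C)=[C:4](c1ccccc1F)/[CH:9]=[CH:6]\[CH:8]=[S:1]`, and no new pair of atoms has to be joined.

The step drawn here, read from left to right, is a six-electron ring opening of a 2H-thiopyran, in which the bond from sulfur to the saturated ring carbon breaks, to an open-chain thiocarbonyl compound with a cis middle double bond.

On the left stands a six-membered ring made of S1, C2, C4, C9, C6 and C8, with sulfur as its one heteroatom. S1 is singly bonded to C2 and to C8. C2 is the saturated ring carbon and carries two methyl groups. C4 carries a phenyl ring with a fluorine on the carbon next to the point of attachment. The ring holds two carbon-carbon double bonds, C4-C9 and C6-C8, with the single bond C9-C6 between them. C9, C6 and C8 each carry one hydrogen.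

On the right stands an open chain, with its atoms in the order C2, C4, C9, C6, C8, S1. S1 is the end atom of the chain and has one neighbour, C8. C2 has three neighbours, the two methyl carbons and C4. S1-C8 rises to a double bond, and this is the thiocarbonyl group of the product. C2-C4 rises to a double bond. C9-C6 rises to a double bond. C4-C9 drops to a single bond, and C6-C8 drops to a single bond. The six-membered ring is gone, and the fluorophenyl ring is the one ring in the product. Neither side carries a formal charge.

A reaction energy is the difference between the reactant and the product, each at its lowest located minimum; the energies are electronic, in the gas phase; both levels are run on one set of geometries, from B3LYP-D3(BJ)/def2-SVP.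

This step's reaction energy reads 16.2 kcal/mol at B3LYP-D3(BJ)/def2-SVP and 19.4 kcal/mol at ωB97M-V/def2-TZVP; the shift is +3.2 kcal/mol.

Over 290 counted steps of this class, shifts run from +3.8 kcal/mol to +7.0 kcal/mol in eight cases of ten, with a median of +5.6 kcal/mol; this step is among those counted and lies under that span.

On a further step of the class, add 5.6 kcal/mol to its reaction energy at B3LYP-D3(BJ)/def2-SVP to estimate the one at ωB97M-V/def2-TZVP, usually to within 1.8 kcal/mol, that span's farthest reach from its median; the margin is on the shift between the two levels alone, not on how accurate either level is.

This step by the rule: 16.2 kcal/mol plus 5.6 kcal/mol comes to 21.8 kcal/mol; the value computed at ωB97M-V/def2-TZVP is 19.4 kcal/mol, 2.4 kcal/mol away, outside the margin.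

How often such an estimate holds was counted on some computed cases of the class; for further cases it may hold less often.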